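`O=[S:8](C(F)F)C(F)F.Fc1cc(F)cc([C:1](=[O:9])[O:7][OH:3])c1`

Which gives way first in this step, O3-O7 or O3-H3? Here is the reaction as drawn: `O=[S:8](C(F)F)C(F)F.Fc1cc(F)cc([C:1](=[O:9])[O:7][OH:3])c1>>O=[S:8](C(F)F)(C(F)F)=[O:3].Fc1cc(F)cc([C:1]([OH:9])=[O:7])c1`. As drawn, from left to right, this step is an oxidation of a sulfoxide to a sulfone by a peracid. The barrier is computed for the neutral sulfoxide and the neutral peracid in the gas phase, so it gives no rate, and this step alone does not show how a sulfoxide compares with its sulfide. Partner A is `O=[S:8](C(F)F)C(F)F`, which bears S8, and partner B is `[O:9]=[C:1]([O:7][OH:3])c1cc(F)cc(F)c1`, which bears C1, O3, H3, O7 and O9.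

Now read the drawing with me. Partner A has S8 carrying one oxygen and two difluoromethyl groups. Partner B has a ring with two fluorine atoms; on that ring stands C1, with O9 double-bonded to it and the chain O7, O3, H3 running off it. What has to change? Two bonds form, S8-O3 and H3-O9, and two break, O3-H3 and O3-O7. C1-O9 drops to a single bond and O7-C1 rises to a double bond. That leaves you three questions: how far has each bond come at the saddle point, which partner gives up electrons, and what does the step cost?

Begin with the geometry. The optimised structure has lengths of 2.00 Å for S8-O3 and 1.56 Å for H3-O9 and 1.03 Å for O3-H3 and 1.83 Å for O3-O7 at the transition state. To say how far a bond has come, you need a measure: by bond order is meant the Wiberg bond order in the IAO basis, by charge the IAO charge, at B3LYP-D3(BJ)/def2-SVP. Take the two bonds to O3 from the heavy atoms: O3-O7 has made 51% of its change in bond order at the transition state, and S8-O3 has made 37% of its change in bond order. Now the two bonds to H3: H3-O9 has made 16% of its change in bond order, and O3-H3 has made 14% of its change in bond order. Where does that put the saddle point between the two ends? On average the four forming and breaking bonds stand at 30% of their change in bond order, and this is an early transition state.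

Back to the question you started with: along the path O3-O7 changes before O3-H3, and along the path O3-O7 changes before H3-O9. What about the path as a whole? The path runs in one stage.

Which partner gives up electrons on the way to the saddle point? Partner A has given up 0.41 e of charge at the transition state, and partner B has taken up 0.41 e of charge at the transition state. Which pairing of frontier orbitals has the narrower gap? Here the gap from the HOMO of partner B to the LUMO of partner A at B3LYP-D3(BJ)/def2-SVP, 6.9 eV, is larger than the gap from the HOMO of partner A to the LUMO of partner B at B3LYP-D3(BJ)/def2-SVP, 4.9 eV.

Now for the energies, and one convention: unless something else is named, an energy here is a free energy (harmonic, 1 atm) at ωB97X-D/def2-TZVP on geometries from B3LYP-D3(BJ)/def2-SVP in the gas phase and a barrier is counted from the complex of the two partners. What does it cost to bend each partner into shape? Here the electronic distortion energy of partner A at B3LYP-D3(BJ)/def2-SVP in the gas phase, 4.0 kcal/mol, is smaller than that of partner B, 27.0 kcal/mol. How do those costs meet the attraction between the partners? The 4.0 kcal/mol of electronic energy to distort partner A, the 27.0 kcal/mol of electronic energy to distort partner B and the electronic interaction energy of -19.7 kcal/mol between them add up to the barrier of 11.3 kcal/mol in electronic energy above the separated molecules at B3LYP-D3(BJ)/def2-SVP in the gas phase.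

How high is the step itself? The calculation gives a 27.7 kcal/mol barrier in free energy (harmonic, 1 atm) above the complex of the two partners at ωB97X-D/def2-TZVP//B3LYP-D3(BJ)/def2-SVP in the gas phase. And where does the step end? It closes with a reaction energy that comes to -69.7 kcal/mol in free energy (harmonic, 1 atm) between the minima at the two ends of the path at ωB97X-D/def2-TZVP//B3LYP-D3(BJ)/def2-SVP in the gas phase.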